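Start with the groups in this reaction: `C[C:2](=O)[O:5]/[C:1](C)=[CH:8]\[C:9](C1CCC1)=[O:7]>>C[C:2](=O)[O:7]/[C:9](C1CCC1)=[CH:8]\[C:1](C)=[O:5]`. On the left, C1 carries a methyl group and the oxygen O5, and O5 in turn carries an acetyl group, whose carbonyl carbon is C2. C1 is double-bonded to C8, a carbon with one hydrogen. Next to C8 stands C9, a carbonyl carbon with O7 as its oxygen and a cyclobutyl group, a four-membered ring of carbons, as its other substituent. The double bond is drawn with O5 and C9 on the same side of it.

So what do you have here? You have a chain of three carbons, C1, C8 and C9, with an oxygen at each end, and one acetyl group sitting on one of those two oxygens. Is anything charged as drawn? No: both structures are neutral, and no atom bears a formal charge.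

Now look at the right-hand side. Where is the acetyl group? C2 is now bonded to O7, and O5 has become the oxygen of a ketone on C1, beside the methyl group. The double bond of the chain now joins C9 to C8, and C9 keeps its cyclobutyl group. The two sides are therefore isomers: the same atoms, with the acetyl group on the other oxygen.

Which bonds change to get you there? One bond forms and one breaks: O7-C2 forms and O5-C2 breaks. Along the chain, C9-C8 rises to a double bond, C8-C1 drops to a single bond, C1-O5 rises to a double bond and O7-C9 drops to a single bond. C2 keeps its own oxygen and its methyl group throughout. How high is the barrier for this transfer?

Each number in a solvent rests on single points at the gas-phase geometries, in electronic energy at B3LYP-D3(BJ)/def2-SVP, and is set against the gas phase; the barrier is counted from the minimum at the reactant end of the path; up to 0.5 kcal/mol counts as about the same. The calculation gives the transfer of the acetyl group from O5 to O7 a barrier of 12.1 kcal/mol in the gas phase. For acetonitrile, the conductor-like model raises the barrier by 0.3 kcal/mol; SMD lowers it by 0.1 kcal/mol: both count as about the same as in the gas phase. For toluene, the conductor-like model raises the barrier by 0.1 kcal/mol; SMD lowers it by 0.3 kcal/mol: both count as about the same as in the gas phase. In the conductor-like model the barrier comes out about the same in acetonitrile and in toluene: 0.2 kcal/mol apart. Charges are IAO charges. The labelled atoms are the chain carbons C1, C8 and C9, the oxygens O5 and O7 at its ends, and the acetyl carbon C2; at them O7-C2 forms, O5-C2 breaks, C9-C8 and C1-O5 rise to double bonds, and O7-C9 and C8-C1 drop to single bonds. At the transition state the labelled atoms bear 0.15 e more charge, signs aside, than at the reactant end of the path. Of every 100 steps computed alike whose labelled atoms bear over 0.10 e more charge, signs aside, at the transition state, acetonitrile in the conductor-like model lowers the barrier in 64, leaves it about the same in 21 and raises it in 15: this step is one of the 21 with about the same barrier; in SMD acetonitrile leaves this step's barrier about the same.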